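Across `CCOC(=O)[C:2]1=[CH:5][CH:4]=[CH:3]C[CH2:7]1>>CCOC(=O)[C:2]1=[CH:7]C[CH2:3][CH:4]=[CH:5]1`, an ethyl ester group stands on C2, joined through its carbonyl carbon, and it is the one substituent on the ring. The ring has six carbon atoms in each molecule: C2, C5, C4, C3, an unlabelled methylene carbon and C7. In the reactant, C2 is doubly bonded to C5 and C4 is doubly bonded to C3, so the molecule is a cyclohexadiene with two conjugated double bonds, and the ester group stands on one end of that diene. C3, at the other end of the diene, bears one hydrogen, as do C5 and C4. C7 is a methylene carbon on the ring next to C2; it carries H7 and a second hydrogen. The unlabelled methylene carbon lies between C3 and C7, and its bonds stay as drawn. As drawn, from left to right, this step is a [1,5]-sigmatropic hydrogen shift. H7 is bonded to C7 in the reactant and to C3 in the product. Between these two carbons runs the chain C7, C2, C5, C4, C3, and the other way round the ring they are linked through the unlabelled methylene carbon alone. The H7-C7 bond breaks. The H7-C3 bond forms. Along the chain, C7-C2 rises to a double bond and C5-C4 rises to a double bond. C2-C5 drops to a single bond and C4-C3 drops to a single bond. The product is an isomer of the reactant and again a cyclohexadiene, with its double bonds now between C7 and C2 and between C5 and C4. C7 bears one hydrogen in the product, and C3 has become a methylene carbon that carries the former H7 and a second hydrogen. The ester group stays on C2, and C2 is now an inner carbon of the diene, bonded to C7 by the double bond and to C5 by the single bond. At B3LYP-D3(BJ)/def2-SVP in the gas phase: electronic energies, counted from the minimum at the reactant end of the path; a bond's progress is the share made of its change in Wiberg bond order between the path's two ends. This step's barrier is 44.3 kcal/mol and its reaction energy +1.7 kcal/mol. The saddle point in numbers: H7-C3 1.51 Å (bond order 0.44) and H7-C7 1.51 Å (bond order 0.44). 50%: so far, on the mean, the two forming and breaking bonds have come at the saddle point; over 508 steps of the class, computed alike, the median is 49%, and the middle eight tenths run from 47% to 51%: this step lies at the upper edge of that span, within a point of its end. Halved at the median of their reaction energies, -3.4 kcal/mol, these steps show a median of 49% at the saddle points of the half with the lower reaction energies and of 50% in the other half: within a point of each other: in this class the two halves do not part; this step is of the half with the higher reaction energies. Three classes, computed alike and ordered by their median reaction energies, each with that median and, behind it, the median of how far the bonds have come at its saddle points: 166 steps of the kind a 1,3-dipolar cycloaddition of a nitrile ylide to an alkene: -61.9 kcal/mol, 23%; 165 steps of the kind a hetero-Diels-Alder reaction of a heterodiene with an alkene: -29.0 kcal/mol, 35%; this step's own class, 508 steps: -3.4 kcal/mol, 49%. Within 2 points of the median of this step's class: there lie eight of ten or more of its steps, and so much a next step of the class has to allow for. At the more reliable ωB97M-V/def2-TZVP the median reaction energy for the 1,3-dipolar cycloaddition of a nitrile ylide to an alkene would be about -70 kcal/mol in place of -61.9 kcal/mol.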